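`C/[N:8]=[C:7](\c1ccco1)[O:3][c:9]1ccccc1`

C9-N8 to make, C9-O3 to break, in `C/[N:8]=[C:7](\c1ccco1)[O:3][c:9]1ccccc1>>C[N:8]([C:7](c1ccco1)=[O:3])[c:9]1ccccc1`. The step drawn here, read from left to right, is a Chapman rearrangement.

The left side is an aryl imidate, a neutral molecule with two rings in it. Its centre is C7, which carries three neighbours: a furan ring, O3 and N8. The furan is five-membered with one ring oxygen, and C7 is attached to the ring carbon next to that oxygen. C7 and N8 share a double bond. N8 has two neighbours, C7 and a methyl group. O3 is a bridge of two single bonds, one to C7 and one to C9. C9 belongs to a phenyl ring, six-membered, all carbon, and O3 is the one substituent on that ring.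

Now the changes. C9-O3 breaks, which takes the phenyl group off O3. C9-N8 forms, which puts the phenyl group on N8. The phenyl ring keeps all its own bonds, and C9 is the one ring atom whose outside partner changes. The other two changes sit on C7: O3-C7 rises to a double bond and C7-N8 drops to a single bond. The furan ring and the methyl group neither gain nor lose a bond.

The product is a tertiary amide. What is new in it is the C9-N8 bond and a carbonyl group at C7, with O3 now bonded to C7 alone and N8 bearing three carbons: the methyl carbon, C7 and C9. Both sides hold the same atoms, and both are uncharged as drawn.

Counted from the reactant at its lowest located minimum: electronic energies, gas phase, geometries from B3LYP-D3(BJ)/def2-SVP throughout. +0.2 kcal/mol: by so much this step's barrier moves from B3LYP/def2-SVP, 40.0 kcal/mol, to B3LYP-D3(BJ)/def2-SVP, 40.2 kcal/mol. The 102 steps of its class computed alike show -0.3 kcal/mol in the median for that change, eight of ten between -1.2 kcal/mol and +0.2 kcal/mol: this step lies at the upper edge of that span. Between B3LYP/def2-SVP and B3LYP-D3(BJ)/def2-SVP the class's median move is small, -0.3 kcal/mol: on a next step of this class computed alike it is the allowance that counts: 0.9 kcal/mol around the barrier at B3LYP/def2-SVP with the median added, as in eight of ten or more of these steps. This step's own sum, 39.7 kcal/mol, misses its barrier at B3LYP-D3(BJ)/def2-SVP by 0.5 kcal/mol: within the allowance.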